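The bonds to make and break are these: in `C[C:4](C)=[N+:3]([C:1](=O)O)[CH2-:8]>>C[C:4](C)=[N:3][CH2:8][C:1](=O)O`, C8-C1 forms and C1-N3 breaks. A carbon-carbon bond forms and a carbon-nitrogen bond breaks: this pattern the step shares with the other members of its class, steps that start from one molecule, all from a public data set, all recomputed alike. Of a structure only the changing bonds, and which of them have an atom in common, decide on membership; 10 non-hydrogen atoms is the largest member's size.

What is the starting molecule? It is a single open-chain molecule, `[CH2-:8][N+:3]([C:1](=O)O)=[C:4](C)C`, neutral overall and drawn with two formal charges: plus on N3 and minus on C8.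

Which groups stand at the reacting atoms? N3 bears three neighbours: C8 and C1 through single bonds, C4 through a double bond. C8 is a methylene end with two hydrogens and the negative charge. C1 is the carbon of a carboxylic acid group, with a carbonyl oxygen and a hydroxyl group, and its one link to the rest of the molecule is C1-N3. C4 carries two methyl groups.

What shape do the reacting atoms take at the saddle point? There, three of the four labelled atoms, C1, N3 and C8, form a ring, and C4 lies outside it.

What is new in the product, `C[C:4](C)=[N:3][CH2:8][C:1](=O)O`? C8 now bears the carboxylic acid group through the new C8-C1 bond and is a methylene carbon between N3 and C1, and N3 and C8 carry no formal charge.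

Geometries from B3LYP-D3(BJ)/def2-SVP; on them electronic energies in the gas phase, barriers from the minimum at the reactant end of the path. -3.8 kcal/mol: by so much this step's barrier moves from B3LYP-D3(BJ)/def2-SVP, 23.7 kcal/mol, to ωB97M-V/def2-TZVP, 19.9 kcal/mol. Its class, 155 steps computed alike, has a median of +0.3 kcal/mol for that change, with eight of ten from -5.1 kcal/mol to +6.3 kcal/mol: this step lies inside that span. The class's median move is small, +0.3 kcal/mol, so it is the allowance that counts; what carries over to a next step computed alike is the barrier at B3LYP-D3(BJ)/def2-SVP plus the class's median, with an allowance of 6.0 kcal/mol, as an estimate of the barrier at ωB97M-V/def2-TZVP: in the class itself that held for eight of ten or more of the steps. This step's own barriers, 23.7 kcal/mol at B3LYP-D3(BJ)/def2-SVP and 19.9 kcal/mol at ωB97M-V/def2-TZVP, differ by 3.8 kcal/mol; with the median added the sum reads 24.0 kcal/mol and misses by 4.1 kcal/mol: within the allowance; on this step the median added makes the miss larger, not smaller. This step is one of the 155 steps counted.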